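On seeing `[H]/N=[C:2](\[CH:7]=O)[N:4](C)[N:5]=C` beside `C[N:4]=[C:2]=N` and `C=[N:5][CH:7]=O`, the forecaster pictured a formyl group that shifts from the amidine carbon to the hydrazone nitrogen. What has to be known before such an idea is worth anything? To begin with, what the drawings themselves fix. In the reactant C7 is bonded to C2, C2 to N4, and N4 to N5. In the products C7 sits on N5 in one molecule, and C2 and N4 stay together in the other. So C7-N5 forms, C2-C7 breaks and N4-N5 breaks, and the four reacting atoms make a ring of four at the saddle point.

How did the forecaster reason from there? The forecaster thought that the lone pair on N5 would attack the carbonyl carbon, and that the carbonyl oxygen could take up electron density during the attack. It reasoned that the nitrogen-nitrogen bond should be weak. It reasoned that a carbon-carbon bond to a carbonyl carbon should be easier to cleave than an ordinary alkyl one. Against this the forecaster argued that a four-centre arrangement should be costly and that C2-C7 should be a strong bond, so it expected a barrier like that of other four-centre acyl shifts. The forecaster judged that the bonds lost and the bonds won should nearly balance in energy, so it expected a central transition state. In that arrangement it expected C2-C7 to be stretched and C7-N5 to be still long.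

What does the geometry at the saddle point look like? The calculation gives 1.51 Å for C7-N5 and 1.73 Å for C2-C7 and 1.86 Å for N4-N5 at the transition state. Distances alone say nothing on how much bonding is left, and a second yardstick is needed: bond orders are Wiberg bond orders in the IAO basis and charges are IAO charges, at B3LYP-D3(BJ)/def2-SVP on the data set's geometries. On that yardstick the calculation gives C7-N5 with a bond order of 0.84 at the transition state, C2-C7 with a bond order of 0.59 and N4-N5 with a bond order of 0.52. What share of its change has each bond made? For the bond that forms, C7-N5 stands at 71% of its change in bond order. For the two that break, C2-C7 stands at 39% of its change in bond order, and N4-N5 stands at 51% of its change in bond order. Over the set, the three forming and breaking bonds have made 54% of their change in bond order on average. The fourth side of the ring is N4-C2 with a bond order of 1.26.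

How high does the saddle point stand? Before any energy its convention has to be fixed: the level is B3LYP-D3/TZVP in the gas phase and the energies are given in electronic energy, unless something else is named; a barrier is counted from the reactant as the data set optimised it on its own. The energies are the RGD1 data set's own, at B3LYP-D3/TZVP; the set assigned the saddle point to this reaction with a trained classifier and reports no path followed from it at a DFT level; bond orders and charges are ours, at B3LYP-D3(BJ)/def2-SVP on the data set's geometries. The calculation then gives a barrier in electronic energy at B3LYP-D3/TZVP in the gas phase (above the reactant as the data set optimised it on its own) that comes to 65.3 kcal/mol. What separates the two sides? The calculation gives a reaction energy of -3.6 kcal/mol in electronic energy at B3LYP-D3/TZVP in the gas phase (between the molecules of the two sides, each as the data set optimised it on its own). For the way back it gives a reverse barrier in electronic energy at B3LYP-D3/TZVP in the gas phase (above the separate products, each as the data set optimised it on its own) that comes to 68.9 kcal/mol.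

Now the verdicts, item by item. On the barrier: the blind forecast of 38.0 kcal/mol for the barrier in electronic energy at B3LYP-D3/TZVP in the gas phase (above the reactant as the data set optimised it on its own) was 27.3 kcal/mol too low. On the position of the saddle point: the blind forecast that the transition state would be central holds: the transition state is central. On the bond that forms: the blind forecast of 1.85 Å for C7-N5 at the transition state was 0.34 Å too long. On the carbon-carbon bond that breaks: the forecast of 1.95 Å for C2-C7 was 0.22 Å too long.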